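In `C=[C:5]=[N:6][CH:7](C)C>>C=[C:5]1[NH:6][C:7]1(C)C`, C5 carries a methylene end, N6 stands between C5 and C7, and C7 bears two methyl groups and the hydrogen H7. Nothing else is attached to these three heavy atoms. Reading across the arrow, H7 moves from C7 to N6, so the C7-H7 bond breaks and the N6-H7 bond forms. C7-C5 is a new bond, and N6-C5 drops to a single bond. The product has a three-membered ring made of C5, N6 and C7, with the methylene end on C5 and both methyl groups on C7. At the saddle point, the reacting atoms form a ring of four atoms.

The saddle point and the minima on both sides were optimised at B3LYP-D3(BJ)/def2-SVP, and every other level here is a single point on those geometries. As someone who makes molecules, I have plain questions. How high is the climb at the level of the geometry? What is the reaction energy? What do the other levels give for each?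

Barriers are counted from the minimum at the reactant end of the path; unless something else is named they are given in electronic energy, in the gas phase, at B3LYP-D3(BJ)/def2-SVP. The calculation finds a 68.8 kcal/mol barrier in electronic energy above the minimum at the reactant end of the path at B3LYP-D3(BJ)/def2-SVP in the gas phase. Alongside it stands a 13.2 kcal/mol reaction energy in electronic energy between the minima at the two ends of the path at B3LYP-D3(BJ)/def2-SVP in the gas phase.

Next comes B3LYP/def2-SVP, which has the same basis set and leaves out the dispersion term. The climb now comes out as a 69.8 kcal/mol barrier in electronic energy above the minimum at the reactant end of the path at B3LYP/def2-SVP//B3LYP-D3(BJ)/def2-SVP in the gas phase. For the step as a whole, this single point yields a 13.5 kcal/mol reaction energy in electronic energy between the minima at the two ends of the path at B3LYP/def2-SVP//B3LYP-D3(BJ)/def2-SVP in the gas phase. The dispersion term has its own entry: at B3LYP-D3(BJ)/def2-SVP, in electronic energy, the D3(BJ) dispersion term lowers the barrier, counted from the minimum at the reactant end of the path, by 1.1 kcal/mol.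

The last level brings a different functional and a different basis set. Its single points put the climb at a 65.7 kcal/mol barrier in electronic energy above the minimum at the reactant end of the path at ωB97M-V/def2-TZVP//B3LYP-D3(BJ)/def2-SVP in the gas phase. For reactant and product they yield an 11.3 kcal/mol reaction energy in electronic energy between the minima at the two ends of the path at ωB97M-V/def2-TZVP//B3LYP-D3(BJ)/def2-SVP in the gas phase. Against the level of the geometry, the shift is plain: set against B3LYP-D3(BJ)/def2-SVP, ωB97M-V/def2-TZVP//B3LYP-D3(BJ)/def2-SVP lowers the barrier, counted from the minimum at the reactant end of the path, by 3.0 kcal/mol, both in electronic energy in the gas phase.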